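`CC(C)[C:4]1=[CH:6][CH2:7][N:8]=[N:1][C@@H:9]1C>>CC(C)/[C:4]([CH:6]=[CH2:7])=[CH:9]\C.[N:8]#[N:1]`

`CCC(=O)[C:4]1=[CH:6][CH2:7][N:8]=[N:1][C@@H:9]1C>>CCC(=O)/[C:4]([CH:6]=[CH2:7])=[CH:9]\C.[N:8]#[N:1]`

The two reactions drawn here belong to one class: read from left to right, each is a retro-Diels-Alder loss of dinitrogen from a 3,6-dihydropyridazine to a diene.

The isopropyl member and the propanoyl member share one ring skeleton and one set of reacting atoms. In each, the reactant is a six-membered ring of C4, C6, C7, N8, N1 and C9, with a carbon-carbon double bond at C6-C4 and a nitrogen-nitrogen double bond at N1-N8. C9 is a stereocentre carrying a methyl group, and C7 is a methylene carbon. Two bonds break, C7-N8 and C9-N1, and no bond forms between atoms unbonded in the reactant. The ring opens, and the two nitrogen atoms leave as one molecule of dinitrogen, with N1-N8 as its triple bond. C7-C6 rises to a double bond, C4-C9 rises to a double bond, and C6-C4 drops to a single bond. The one group that is changed sits on C4: an isopropyl group, bonded through its central carbon, in one member, and a propanoyl group, bonded through its carbonyl carbon, in the other. C4 loses no bond to another atom, and it is bonded directly to C9, which loses its bond to N1. The organic product of each member is an open-chain diene: C4 keeps its group, carries the vinyl unit of C6 and C7, and is doubly bonded to C9, which retains its methyl group.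

All barriers here are electronic energies in the gas phase; the energies at both levels rest on the geometries optimised at B3LYP-D3(BJ)/def2-SVP; gaps of 1.0 kcal/mol or less are left uncalled; a barrier means, for both members, the height above the reactant at its lowest located minimum.

The barriers at B3LYP-D3(BJ)/def2-SVP are 9.5 kcal/mol for the isopropyl member and 11.6 kcal/mol for the propanoyl member: the two lie 2.1 kcal/mol apart, and the isopropyl member has the lower barrier.

For the isopropyl member the barrier at ωB97M-V/def2-TZVP is 12.5 kcal/mol, for the propanoyl member it is 14.4 kcal/mol, a gap of 1.9 kcal/mol with the isopropyl member as the lower.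

Going from B3LYP-D3(BJ)/def2-SVP to ωB97M-V/def2-TZVP, the barrier of the isopropyl member moves by +3.0 kcal/mol, that of the propanoyl member by +2.8 kcal/mol; the propanoyl member's barrier less the isopropyl member's makes a gap of +2.1 kcal/mol before the change and of +1.9 kcal/mol after, a move of 0.2 kcal/mol.

Taking the counted pairs of the class together, 315 pairs of 253 reactions, by size, the median move is 3.4 kcal/mol for a barrier and 0.4 kcal/mol for a gap, and eight gaps of ten move by 0.8 kcal/mol or less; among the 144 pairs with a called gap at B3LYP-D3(BJ)/def2-SVP the order is the same at ωB97M-V/def2-TZVP for 120, the other way round for none and too close to call for 24; this pair is one of those counted.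

Should a further pair of this class come up, what the gap is at B3LYP-D3(BJ)/def2-SVP serves as the estimate at ωB97M-V/def2-TZVP, and 0.8 kcal/mol is what eight of ten keep within; against a gap's 0.4 kcal/mol, a barrier's own median move is 3.4 kcal/mol: twice as much or more; how true either level is lies outside these numbers.

With 0.2 kcal/mol, the move of this pair's gap lies within the 0.8 kcal/mol that eight of ten keep; the pair's order holds: the isopropyl member has the lower barrier at B3LYP-D3(BJ)/def2-SVP and at ωB97M-V/def2-TZVP.

How often such an estimate holds was counted on some computed cases of the class; for further cases it may hold less often.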